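Which groups sit on the reacting atoms? The ring `C[c:8]1[n:6][n:7][cH:3][n:9][n:2]1` has two carbons that can take a new bond. C8 bears a methyl group and C3 bears a hydrogen, and N2, N9 on one side and N6, N7 on the other lie between them. The partner `O=[N+]([O-])[CH:5]=[CH2:1]` has a nitro group on C5, and C1 is a methylene end.

What happens to these atoms as drawn? The reaction is `C[c:8]1[n:6][n:7][cH:3][n:9][n:2]1.O=[N+]([O-])[CH:5]=[CH2:1]>>C[C@:8]12[N:6]=[N:7][C@H:3]([N:9]=[N:2]1)[CH2:1][C@@H:5]2[N+](=O)[O-]`. Two bonds form, C8-C5 and C3-C1. C5-C1 drops to a single bond, and N6-N7 and N2-N9 rise to double bonds.

What is changed in the second member? The hydrogen member keeps the same ring and forms the same two bonds. Its partner is `[CH2:5]=[CH2:1]`, with a hydrogen on C5 where the nitro group stood. The change sits on C5 itself, an atom that gains a bond.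

What would one expect from these structures? The forecaster reasoned that the ring should act as an electron-poor diene with a low empty orbital. It reasoned that the filled orbital of the alkene would then carry the main interaction. A nitro group should pull that filled orbital down and should widen the gap to the empty orbital. The forecaster argued that a partly polar transition state should soften this penalty for the nitro member. The forecaster expected the orbital mismatch to dominate, and it guessed that the hydrogen member would have the lower barrier. It guessed a size for the gap between the two barriers as well.

The level is ωB97M-V/def2-TZVP//B3LYP-D3(BJ)/def2-SVP in the gas phase and the energies are given in electronic energy, unless something else is named; a barrier is counted from the separated molecules. The blind forecast that the hydrogen member would have the lower barrier holds: the barrier in electronic energy above the separated molecules at ωB97M-V/def2-TZVP//B3LYP-D3(BJ)/def2-SVP in the gas phase for the nitro member, 15.3 kcal/mol, is higher than that for the hydrogen member, 12.3 kcal/mol. As for the size of the gap, the blind forecast of 3.0 kcal/mol for the gap by which the hydrogen member would lie below the other, both barriers taken in electronic energy above the separated molecules at ωB97M-V/def2-TZVP//B3LYP-D3(BJ)/def2-SVP in the gas phase, came out exactly right, which counts as a hit.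

What does the group on C5 do to the barrier? In the calculation, with the nitro group in place, the barrier in electronic energy above the separated molecules at ωB97M-V/def2-TZVP//B3LYP-D3(BJ)/def2-SVP in the gas phase of the nitro member lies 3.0 kcal/mol above that of the hydrogen member.

What do the two transition states look like? Bond orders are Wiberg bond orders in the IAO basis, at B3LYP-D3(BJ)/def2-SVP. The bond to ask about next is C8-C5, which closes on the carbon that carries the varied group. In the optimised structures, C8-C5 at the transition state of the hydrogen member, 2.17 Å, is shorter than that bond at the transition state of the nitro member, 2.24 Å. Counted in bond order, the share of its change in bond order that C8-C5 has made at the transition state of the hydrogen member, 36%, and that at the transition state of the nitro member, 34%, are about the same.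

And the other new bond? C3-C1 joins the hydrogen-bearing ring carbon to the methylene end. C3-C1 at the transition state of the nitro member, 2.04 Å, is shorter than that bond at the transition state of the hydrogen member, 2.13 Å. Its bond order tells this: the share of its change in bond order that C3-C1 has made at the transition state of the hydrogen member, 38%, is smaller than that at the transition state of the nitro member, 45%.

How do the two bonds compare inside each member? For the hydrogen member, C8-C5 at the transition state of the hydrogen member, 2.17 Å, is longer than C3-C1, 2.13 Å, and C3-C1 and C8-C5 are about equally far along at the transition state of the hydrogen member. The nitro member shows this: C8-C5 at the transition state of the nitro member, 2.24 Å, is longer than C3-C1, 2.04 Å.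

Where on the path do the two saddle points stand? The transition state is early in both members.

Where does the step end? The reaction energy in electronic energy between the separate, relaxed molecules of the two sides at ωB97M-V/def2-TZVP//B3LYP-D3(BJ)/def2-SVP in the gas phase for the hydrogen member, -27.8 kcal/mol, is lower than that for the nitro member, -23.8 kcal/mol.

The same structures carry a second pair of barriers. The barrier in electronic energy above the separated molecules at B3LYP-D3(BJ)/def2-SVP in the gas phase for the hydrogen member, 8.6 kcal/mol, is lower than that for the nitro member, 10.6 kcal/mol.

Does the C3-C1 distance at the transition state go along with the barrier here?

In this pair the lower barrier in electronic energy above the separated molecules at ωB97M-V/def2-TZVP//B3LYP-D3(BJ)/def2-SVP in the gas phase goes with the longer C3-C1 distance at the transition state.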